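Problem. An N-acyl amide falls apart into a ketone and an isocyanate fragment: `C#[C:6][C:7](=O)[NH:8][C:9](C)=O>>C#[C:6][C:9](C)=O.O=[C:7]=[NH:8]`. How high is the barrier above the reactant, and what is the reaction energy? The saddle point and the energies are the RGD1 data set's: electronic energies at B3LYP-D3/TZVP in the gas phase, each side as the set optimised it, each molecule on its own. The set assigned the saddle point to this reaction with a trained classifier and reports no path followed from it at a DFT level. Bond orders (Wiberg, IAO basis) and IAO charges are ours, at B3LYP-D3(BJ)/def2-SVP on the set's geometries.

Solution. Read the structures as drawn. In the reactant, the alkyne carbon C6 sits on the carbonyl carbon C7, C7 is bonded to N8, and N8 carries the acetyl carbon C9. In the products, C6 is bonded to C9, and C7 and N8 belong to the small fragment `[NH:8]=[C:7]=O`. So C7-C6 breaks, N8-C9 breaks and C9-C6 forms. The reacting atoms C6, C7, N8 and C9 make a ring of four atoms at the transition state.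

What would one expect from this? The forecaster reasoned that a four-centre shift should be costly, because the migrating carbon would be bound partly to each carbonyl carbon with poor overlap. It thought that the alkynyl group should migrate comparatively well and that the stable departing fragment should ease the cost somewhat. The forecaster expected the new carbon-carbon bond to be long at the saddle point. It expected the nitrogen-acetyl bond to be stretched but partly intact, because the nitrogen lone pair would be turning toward C7.

Now the geometry. The optimised saddle point has C9-C6 at 1.73 Å and C7-C6 at 1.75 Å and N8-C9 at 2.04 Å at the transition state. For the new bond, the forecast of 2.05 Å for C9-C6 was 0.32 Å too long. The forecast of 1.75 Å for N8-C9 was 0.29 Å too short. In bond-order terms, N8-C9 has made 72% of its change in bond order, and C7-C6 has made 45% of its change in bond order.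

Next the height of the saddle point, which the calculation gives as a barrier of 68.7 kcal/mol above the reactant. On this energy, the blind forecast of 52.0 kcal/mol for the barrier was 16.7 kcal/mol too low. The two sides differ by a 19.0 kcal/mol reaction energy. The way back has a 49.8 kcal/mol reverse barrier above the separate products.

The answer: a barrier of 68.7 kcal/mol above the reactant at B3LYP-D3/TZVP; a reaction energy of 19.0 kcal/mol at B3LYP-D3/TZVP.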